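`C/[CH:2]=[N+:7](/C)[O-:4].FC(F)(F)OC[C:3]#[CH:5]`

Five atoms make up the ring in which the bonds change: C2, N7 and O4 in one reactant, C3 and C5 in the other. The reaction as drawn is `C/[CH:2]=[N+:7](/C)[O-:4].FC(F)(F)OC[C:3]#[CH:5]>>C[C@H:2]1[N:7](C)[O:4][C:3](COC(F)(F)F)=[CH:5]1`. The step drawn here, read from left to right, is a 1,3-dipolar cycloaddition of a nitrone to an alkyne.

In the nitrone, C2 carries a methyl group and one hydrogen and is doubly bonded to N7. N7 carries a second methyl group and a positive formal charge, and O4, bonded to N7, carries a negative one. In the alkyne, a triple bond joins C3 and C5. C5 bears a hydrogen, and C3 bears a methylene group that leads through an oxygen to the trifluoromethyl group.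

Two new bonds close the drawn ring: C2-C5 forms on one side and O4-C3 forms on the other. C2-N7 drops to a single bond. In the drawn product a double bond joins C3 and C5, N7 and O4 are still bonded to each other, and both formal charges are gone. Read round the drawn product, the ring runs C2, N7, O4, C3, C5 and back to C2. C3 keeps its side chain, C5 its hydrogen, N7 its methyl group, and C2 its methyl group and hydrogen.

Now to the path. Here the level is B3LYP-D3(BJ)/def2-SVP in the gas phase, energies are told in electronic energy and a barrier is measured from the complex of the two partners, save where something else is named. Bond orders are Wiberg bond orders in the IAO basis and charges are IAO charges. The path runs in one stage.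

How far apart do C2 and C5 stand, and O4 and C3, near the start of the stretch in which the bonds change? 2% into the stretch of the path in which the bonds change, the electronic energy at B3LYP-D3(BJ)/def2-SVP in the gas phase stands at 6.7 kcal/mol above the complex of the two partners; C2-C5 is 2.65 Å long (bond order 0.06), O4-C3 is 2.49 Å long (0.06).

Where does the transition state lie? The transition state lies at 39% of the stretch of the path in which the bonds change.

How high does it stand? The calculation assigns it a barrier of 14.5 kcal/mol above the complex of the two partners, in electronic energy at B3LYP-D3(BJ)/def2-SVP in the gas phase. The same structure, computed anew, carries a barrier of 18.0 kcal/mol above the complex of the two partners, in electronic energy at ωB97M-V/def2-TZVP//B3LYP-D3(BJ)/def2-SVP in the gas phase.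

How far have the two forming bonds come at the transition state? The two forming bonds have made 31% of their change in bond order at the transition state, on average: by that measure (under 40% early, over 60% late) it is early; where it lies on the way, in per cent of the stretch, is another measure.

What do C2-C5 and O4-C3 look like towards the close of the stretch? 96% into the stretch of the path in which the bonds change, the electronic energy at B3LYP-D3(BJ)/def2-SVP in the gas phase stands at 27.7 kcal/mol below the complex of the two partners; C2-C5 is 1.56 Å long (bond order 0.96), O4-C3 is 1.49 Å long (0.94). The point at 96% of that stretch is not the path's end: its energy stands 14.1 kcal/mol above the minimum at the product end of the path. The calculation gives a -41.8 kcal/mol reaction energy between the minima at the two ends of the path, in electronic energy at B3LYP-D3(BJ)/def2-SVP in the gas phase.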